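The bonds to be made and broken are read from the labelled reaction `COC[C@@H:6](C(C)C)[C:3](=O)[N:8]=[N+:5]=[N-:4]>>COC[C@@H:6](C(C)C)[N:8]=[C:3]=O.[N:5]#[N:4]`. As drawn, from left to right, this step is a Curtius rearrangement. One bond forms, C6-N8, and two break, C6-C3 and N8-N5. The reactant is the acyl azide `COC[C@@H:6](C(C)C)[C:3](=O)[N:8]=[N+:5]=[N-:4]`. Its carbonyl carbon C3 carries a doubly bonded oxygen and stands between C6 and N8. The azide chain runs from N8 through N5 to N4, with a double bond between each neighbouring pair, a formal positive charge on N5 and a formal negative charge on N4. C6 is a stereocentre: beside C3 it bears one hydrogen, an isopropyl group and a methoxymethyl group, whose methylene carbon is the atom bonded to C6. The product side holds two separate molecules. One is the isocyanate `COC[C@@H:6](C(C)C)[N:8]=[C:3]=O`, in which C6 is bonded directly to N8, and N8, C3 and the oxygen form a chain of two double bonds. C3-N8 rises to a double bond. The other molecule is dinitrogen, `[N:5]#[N:4]`, made of N5 and N4 joined by a triple bond, with no formal charge on either atom. Reaction energies are differences between the separate, relaxed molecules of the two sides; only the level of the energy changes: the geometries are those of B3LYP-D3(BJ)/def2-SVP; the comparison is of electronic energies in the gas phase. The reaction energy of this step is -45.5 kcal/mol at B3LYP-D3(BJ)/def2-SVP, -54.4 kcal/mol at ωB97M-V/def2-TZVP: a shift of -8.9 kcal/mol. For this class (224 counted steps), the same change of level shifts the reaction energy by -9.1 kcal/mol in the median, by -9.6 kcal/mol to -8.6 kcal/mol in eight of ten; among those counted, this step lies inside that span. On a further step of the class, the class's rule gives its reaction energy at ωB97M-V/def2-TZVP as the one at B3LYP-D3(BJ)/def2-SVP less 9.1 kcal/mol, usually to within 0.5 kcal/mol, that span's farthest reach from its median; it is the shift's spread that the margin measures: how near either level comes to the true value is another matter. This step by the rule: -45.5 kcal/mol less 9.1 kcal/mol comes to -54.6 kcal/mol; at ωB97M-V/def2-TZVP the calculation gives -54.4 kcal/mol, 0.2 kcal/mol away, inside the margin.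

How often such an estimate holds was counted on some computed cases of the class; for further cases it may hold less often.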